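I set down both drawings and start from them. The first reaction is `C[C:5](C)=[CH:3]N.N[CH:8]=[O:10]>>C[C:5]1(C)[O:10][CH:8](N)[CH:3]1N`, and the second reaction is `[H]/N=[CH:13]\C.N=[C:4]=[C:1]=[CH2:12]>>[H]/N=[C:4]1/[CH:1](/[C:13](C)=N/[H])[CH2:12]1`. Which has the higher barrier, the amino alkene and formamide closing a four-membered ring, or the imine and the cumulated chain ending in a three-membered ring, and how far does the gap between them move from electronic energy to free energy?

I take the first reaction alone. On the left stands an amino alkene. I read it from one end. C5 carries two methyl groups. C5 is double-bonded to C3. C3 carries one hydrogen and an amino group. The partner is formamide. C8 carries one hydrogen and an amino group. C8 is double-bonded to O10. That makes two double bonds on the left, one between carbons and one between carbon and oxygen.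

Now the right side. I walk round the ring: C5, O10, C8, C3, and back to C5. That is a ring of four atoms, three carbons and one oxygen. I name the changes one by one. C3-C8 forms. C5-O10 forms. C5-C3 drops to a single bond. C8-O10 drops to a single bond. Two bonds form and none breaks. I check the neighbours. C5 starts with three and ends with four: two methyl carbons, C3 and O10. C3 and C8 each start with three and end with four. O10 starts with one and ends with two, C8 and C5. Every hydrogen stays on the atom that carried it. Both amino groups stay too, now on the neighbouring ring atoms C3 and C8. The two methyl groups stay on C5, next to the ring oxygen. The right side has no double bond left. What is new at the end is the ring, with an oxygen in it.

Now the second reaction. One partner is the imine. C13 carries a methyl group and H13, and a double bond runs from C13 to a nitrogen that bears one hydrogen. The other partner is the cumulated chain. I read it from the methylene end: C12, C1, C4, then a nitrogen with one hydrogen. Three double bonds stand in a row along that chain. C1 sits in the middle and carries no hydrogen.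

On the right, C4, C1 and C12 make a ring of three atoms, all carbon. C1 now carries the former H13 and C13. C13 still bears the methyl group and its double bond to nitrogen. C4 still bears its double bond to nitrogen, now outside the ring. C12 is still a methylene group. I name the changes one by one. C12-C4 forms, and the ring closes. C13-C1 forms. H13-C1 forms. C13-H13 breaks. C12-C1 drops to a single bond. C4-C1 drops to a single bond. Three bonds form and one breaks. I check the neighbours again. C1 starts with two and ends with four: C4, C12, C13 and the former H13. C13 starts with three and ends with three, having traded H13 for C1. Four double bonds stand on the left and two on the right, both to nitrogen. What is new at the end is an all-carbon ring bearing an imine group as a substituent.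

I lay the two side by side. Nothing leaves in either drawing; every atom on the left turns up on the right. Each ends in one ring. I count heavy atoms: eight in the first reaction, seven in the second. I count bonds to hydrogen off the drawings, on carbon and nitrogen alike: twelve in the first reaction's two molecules, eight in the second's, and the same counts on the right. Oxygen appears in the first reaction alone. The first reaction's nitrogens sit in amino groups, the second's in double bonds to carbon.

Set side by side, in the second reaction a hydrogen is among the atoms whose bonds form or break, in the first reaction none is; both start from two molecules and end as one; the two are paired because their electronic barriers lie within 5.0 kcal/mol, their heavy atoms within three, they share no molecule and are not of one class.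

Back to the drawings: all four molecules on the left are open chains. All barriers here stand at ωB97M-V/def2-TZVP on geometries from B3LYP-D3(BJ)/def2-SVP in the gas phase; each barrier is counted from the separated molecules. Temperature 298.15 K; zero-point and thermal terms from a frequency calculation at B3LYP-D3(BJ)/def2-SVP. Now the amino alkene meets formamide, and then the imine meets the cumulated chain. The barrier of the first reaction, kind by kind, in kcal/mol: 57.4 (electronic energy), 58.0 (with zero-point energy), 57.1 (enthalpy), 70.6 (free energy, harmonic, 1 atm), 68.8 (free energy, low modes after Grimme, 1 M). The second reaction's barrier in kcal/mol: electronic energy 61.8; with zero-point energy 60.2; enthalpy 59.3; free energy (harmonic, 1 atm) 72.2; free energy (low modes after Grimme, 1 M) 70.3.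

Each right side is a single ring with its amino or imine groups on the outside. From 1 atm to 1 M both free-energy barriers fall by 1.9 kcal/mol at 298.15 K (RT ln 24.46): in each reaction two molecules become one saddle point. Apart from the standard state, the last step moves the first reaction's barrier by about +0.1 and the second's by about +0.1 kcal/mol: the low modes' treatment after Grimme.

The second reaction's barrier is the higher in both: by 4.4 kcal/mol in electronic energy and by 1.5 kcal/mol in free energy (low modes after Grimme, 1 M), a gap narrower by 2.9 kcal/mol. Zero-point energy changes the first reaction's barrier less the second's by +2.2, the step to enthalpy by 0.0, the step to free energy by +0.6 and the last step by +0.1 kcal/mol: +2.9 kcal/mol in all, from -4.4 kcal/mol in electronic energy to -1.5 kcal/mol in free energy (low modes after Grimme, 1 M); a plus raises the first reaction's barrier against the second's. No other step moves the gap as far as zero-point energy does; among pairs of this kind (a hydrogen at the changing bonds in one reaction alone; both from two molecules to one) drawn as this one is, computed alike, in which one step leads at all, it is that step in 57 of every 100. Adding zero-point energy moves the second reaction's barrier by -1.6 and the first reaction's by +0.6 kcal/mol: the second reaction's step is the lower by 2.2 kcal/mol.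

The imine's C13-H13 sits at the carbon that carries the methyl group and the imine nitrogen, and it breaks. Across the two drawings, the first reaction has twelve modes above 2,500 cm-1 in the two separate molecules and twelve at the saddle point; the second has eight and seven; in both the first count equals the number of bonds to hydrogen atoms; the second reaction has one such mode fewer at its saddle point and one bond to hydrogen that breaks, C13-H13; the first reaction has none fewer and none that breaks.

With the hydrogens of both drawings parted into their stretches and everything else, the first reaction's zero-point step has -0.2 from the modes above 2,500 cm-1 and +0.8 kcal/mol from all other modes together, the second's -3.8 and +2.2 kcal/mol: the part of the modes above 2,500 cm-1 is the lower in the second reaction, by 3.6 kcal/mol.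

In my pair of an alkene meeting formamide and an imine meeting a cumulated chain, as in 67 of 100 pairs of this kind, the reaction with a hydrogen among the atoms whose bonds form or break has the lower zero-point step; this share is counted over all pairs of the kind, and asks only which zero-point step is the lower. Stretches of bonds to hydrogen make up the modes above 2,500 cm-1; the second reaction's saddle point has one such stretch fewer than the two separate molecules, that of the bond to hydrogen that breaks, and that stretch's zero-point energy comes off the barrier; of the 3.6 kcal/mol that the modes above 2,500 cm-1 put between the two zero-point steps, all other modes together take back 1.4 kcal/mol.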